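Four bonds have to change in `C/N=[CH:4]/N.C[C:1](C)(C)[CH:3]=O>>C[CH:1](C)C.C/N=[C:4](/N)[CH:3]=O`: C1-H4 forms, C3-C4 forms, C4-H4 breaks and C1-C3 breaks. The bonds that change in this step: a carbon-carbon bond forms, a carbon-hydrogen bond forms, a carbon-carbon bond breaks and a carbon-hydrogen bond breaks; the members of its class, steps that start from two molecules, drawn from a public data set and recomputed here, share this pattern. Membership goes by the changing bonds and by which of them share an atom, not by what else the molecules bear; the largest member has 10 non-hydrogen atoms. One molecule, `C/N=[CH:4]/N`, is a formamidine with a methyl group on one nitrogen. Its carbon C4 stands between the two nitrogens: it has a double bond to the nitrogen that bears the methyl group, a single bond to an amino group, and H4 as its third substituent. The other molecule, `C[C:1](C)(C)[CH:3]=O`, is pivalaldehyde. Its C3 is the aldehyde carbon, with a double bond to oxygen, one hydrogen of its own, and a single bond to C1. The carbon C1 has four carbon neighbours, three methyl groups and C3, and it bears no hydrogen. C3 and C4 start in different molecules, as do C1 and H4, so each of the two new bonds joins one molecule to the other. The bond C4-H4 lies in the formamidine, and C1-C3 lies in the aldehyde. At the saddle point, the reacting atoms C1, C3, C4 and H4 form a ring of four atoms. What is new in the products is this: isobutane, `C[CH:1](C)C`, has the former H4 on C1 in the place of the aldehyde group, and `C/N=[C:4](/N)[CH:3]=O` has the aldehyde carbon C3 on C4 in the place of H4. On geometries from B3LYP-D3(BJ)/def2-SVP throughout: electronic energies in the gas phase, with barriers from the separated molecules. This step's barrier reads 83.0 kcal/mol at M06-2X/def2-TZVP and 84.9 kcal/mol at ωB97M-V/def2-TZVP, a move by +1.9 kcal/mol. The 86 steps of its class computed alike show +1.5 kcal/mol in the median for that change, eight of ten between +0.8 kcal/mol and +1.9 kcal/mol: this step lies at the upper edge of that span. An estimate for a next step of the class computed alike: its barrier at M06-2X/def2-TZVP and the class's median on top, 0.7 kcal/mol either way, for the barrier at ωB97M-V/def2-TZVP; eight of ten or more of the counted steps bear that out. 1.9 kcal/mol is this step's miss with nothing added, 0.4 kcal/mol its miss with the median added (83.0 kcal/mol gives 84.5 kcal/mol, against 84.9 kcal/mol at ωB97M-V/def2-TZVP); the second is within the allowance. This step belongs to the 86 steps counted.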